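`C=C/[CH:6]=[C:9](C(=O)NC)\[CH:1]=[CH:2]/[CH3:7]`

The question is how high the barrier of the step below is, and how that number moves with the kind of energy quoted. As drawn, C7 is a methyl carbon on C2 and bears H7, C2 is joined through C1 to C9, C9 bears the amide group, and C6, doubly bonded to C9, bears a vinyl group. The reaction reads `C=C/[CH:6]=[C:9](C(=O)NC)\[CH:1]=[CH:2]/[CH3:7]>>C=C[CH2:6]/[C:9](C(=O)NC)=[CH:1]\[CH:2]=[CH2:7]`. The step drawn here, read from left to right, is a [1,5]-sigmatropic hydrogen shift. H7-C7 breaks and H7-C6 forms. C7-C2 rises to a double bond, C1-C9 rises to a double bond, C2-C1 drops to a single bond and C9-C6 drops to a single bond.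

The forecaster reasoned that the cost should lie in a carbon-hydrogen bond being partly broken as H7 bridges C7 and C6. It reasoned that the amide group on C9 should help by conjugation with the transition state. The forecaster expected the vinyl group on C6 to help as well by extending the conjugation at that end. Both groups should place the barrier somewhat under that of the parent without them. For the overall step, the forecaster expected an uphill result because a conjugation link should be lost and internal alkene substitution should give way to terminal alkenes.

The level is ωB97M-V/def2-TZVP//B3LYP-D3(BJ)/def2-SVP in the gas phase, the energies are given in electronic energy and a barrier is counted from the reactant at its lowest located minimum, unless something else is named. The calculation finds a 43.0 kcal/mol barrier at ωB97M-V/def2-TZVP//B3LYP-D3(BJ)/def2-SVP in the gas phase, in electronic energy, above the reactant at its lowest located minimum. The blind forecast of 33.0 kcal/mol for the barrier in electronic energy above the reactant at its lowest located minimum at ωB97M-V/def2-TZVP//B3LYP-D3(BJ)/def2-SVP in the gas phase proved 10.0 kcal/mol too low.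

Zero-point energy is the vibrational energy that a molecule keeps even in its lowest state. Correcting for it yields a 40.0 kcal/mol barrier at ωB97M-V/def2-TZVP//B3LYP-D3(BJ)/def2-SVP in the gas phase, in electronic energy with zero-point energy, above the reactant at its lowest located minimum. The thermal terms lead on to a 39.3 kcal/mol barrier at ωB97M-V/def2-TZVP//B3LYP-D3(BJ)/def2-SVP in the gas phase, in enthalpy, above the reactant at its lowest located minimum. The next kind of energy brings a 41.0 kcal/mol barrier at ωB97M-V/def2-TZVP//B3LYP-D3(BJ)/def2-SVP in the gas phase, in free energy (harmonic, 1 atm), above the reactant at its lowest located minimum. The treatment of the low modes yields a 40.8 kcal/mol barrier at ωB97M-V/def2-TZVP//B3LYP-D3(BJ)/def2-SVP in the gas phase, in free energy (low modes after Grimme, 1 atm), above the reactant at its lowest located minimum. A change of standard state gives a 41.0 kcal/mol barrier at ωB97M-V/def2-TZVP//B3LYP-D3(BJ)/def2-SVP in the gas phase, in free energy (harmonic, 1 M), above the reactant at its lowest located minimum and a 40.8 kcal/mol barrier at ωB97M-V/def2-TZVP//B3LYP-D3(BJ)/def2-SVP in the gas phase, in free energy (low modes after Grimme, 1 M), above the reactant at its lowest located minimum.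

What remains is where the step leads. The path has a reaction energy of 3.7 kcal/mol at B3LYP-D3(BJ)/def2-SVP in the gas phase, in electronic energy, between the minima at the two ends of the path. The path also has a reaction energy of 2.0 kcal/mol at ωB97M-V/def2-TZVP//B3LYP-D3(BJ)/def2-SVP in the gas phase, in electronic energy, between the minima at the two ends of the path. The step shows a reaction energy of 3.9 kcal/mol at ωB97M-V/def2-TZVP//B3LYP-D3(BJ)/def2-SVP in the gas phase, in electronic energy, between the reactant and the product, each at its lowest located minimum. The blind forecast of 5.0 kcal/mol for the reaction energy in electronic energy between the reactant and the product, each at its lowest located minimum at ωB97M-V/def2-TZVP//B3LYP-D3(BJ)/def2-SVP in the gas phase proved 1.1 kcal/mol too high, which counts as a hit.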